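The forecaster could see the drawn structures, the bonds that change and the setting of the calculation, and it saw no computed length, bond order or energy. The reactants are the acid `C[C:2](O)=[O:4]` and the alcohol `CC[CH:3]([OH:6])[CH3:8]`. The products are the aldehyde `CC[CH:3]=[O:6]` and the diol `C[C:2](O)([OH:4])[CH3:8]`. Read off the drawings, C2-C8 forms and O4-H6 forms, while C8-C3 breaks and H6-O6 breaks. C3-O6 rises to a double bond, and C2-O4 drops to a single bond. The reacting atoms C2, O4, H6, O6, C3 and C8 close a ring of six at the transition state.

The forecaster reasoned that handing an unactivated methyl group from one carbon to another would be very costly. It pictured C8 bridging C3 and C2 with nothing to stabilise it. The forecaster judged the acid carbonyl to be a poor partner for the methyl group, and it expected the stabilisation by the neighbouring hydroxyl group to be given up on addition. A very large barrier was therefore expected. The hydrogen was thought to move with much greater ease than the methyl group. The forecaster argued that O6 would release H6 as it took on carbonyl character, and that O4 would become basic as C2 accepted the methyl group. It reasoned that a hydrogen placed on O4 would also make C2 readier to take up C8. H6 was therefore expected to sit close to O4 at the transition state, and its distance to O6 was expected to be stretched accordingly. From the expected energy cost of the reaction and the advanced hydrogen transfer the forecaster concluded that the transition state would be late.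

The RGD1 data set reports no path followed from this saddle point at a DFT level; it assigned the saddle point to this reaction with a trained classifier. The saddle point and the energies are the set's: electronic energies at B3LYP-D3/TZVP in the gas phase, each side as the set optimised it, each molecule on its own. Ours, at B3LYP-D3(BJ)/def2-SVP on the set's geometries, are the bond orders (Wiberg, IAO basis) and the IAO charges.

The hydrogen comes up before the methyl group. The optimised saddle point has an O4-H6 distance of 1.13 Å at the transition state. On this new bond to oxygen, the forecast of 1.05 Å for O4-H6 is 0.08 Å shorter than the calculated value and counts as a hit. On the other side of H6 the geometry shows an H6-O6 distance of 1.28 Å. The forecast of 1.50 Å for H6-O6 is 0.22 Å longer than the calculated value. The methyl carbon stands between its two partners with a C2-C8 distance of 2.32 Å and a C8-C3 distance of 2.35 Å.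

The bond orders say how much of each change is made at the saddle point. For the hydrogen, O4-H6 has made 58% of its change in bond order, and H6-O6 has made 59% of its change in bond order. For the methyl group, C8-C3 has made 63% of its change in bond order, and C2-C8 has made 34% of its change in bond order. Over the set, the four forming and breaking bonds have made 53% of their change in bond order on average. The spread among them is expressed by a synchronicity of 0.88 at the transition state. As to where the saddle point lies between the two sides, the blind forecast that the transition state would be late does not hold: the saddle point is central.

The energies remain. Between the two sides the calculation finds a reaction energy that comes to 11.7 kcal/mol. The back reaction meets a 56.0 kcal/mol reverse barrier above the separate products. In the forward direction the saddle point stands as a 67.7 kcal/mol barrier above the separate reactants. For this height, the blind forecast of 88.0 kcal/mol for the barrier lies 20.3 kcal/mol over the calculated value. A second calculation, at the more reliable ωB97M-V/def2-TZVP//B3LYP-D3(BJ)/def2-SVP and with each molecule at its lowest located minimum, gives this step a forward barrier of 79.0 kcal/mol.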